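Bonds to make and break, read off `CC(C)[C:8]1=[CH:7][CH:1]=[CH:9][S:3][C:5]1(C)C>>CC(C)[C:8](/[CH:7]=[CH:1]\[CH:9]=[S:3])=[C:5](C)C`: S3-C5 is the one that breaks, and no two atoms that are apart in the reactant end up bonded. As drawn, from left to right, this step is a six-electron ring opening of a 2H-thiopyran, in which the bond from sulfur to the saturated ring carbon breaks, to an open-chain thiocarbonyl compound with a cis middle double bond.

Reactant: a ring running S3, C5, C8, C7, C1, C9 and closing back on S3, with double bonds at C8-C7 and C1-C9. C5 bears two methyl groups, C8 an isopropyl group, and C7, C1 and C9 one hydrogen each. Product: an open chain running C5, C8, C7, C1, C9, S3, with the isopropyl group as a branch on C8 and sulfur at one end, bonded to C9 alone. C5 forms the other end of the chain, with its two methyl groups. Note the three new double bonds: C5-C8 rises to a double bond, C7-C1 rises to a double bond, and S3-C9 rises to a double bond. Two double bonds are gone: C8-C7 drops to a single bond, and C1-C9 drops to a single bond.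

Reaction energies are differences between the reactant and the product, each at its lowest located minimum; one set of geometries, optimised at B3LYP-D3(BJ)/def2-SVP, serves both levels; all energies are electronic energies in the gas phase. At B3LYP-D3(BJ)/def2-SVP this step's reaction energy is 15.6 kcal/mol; at ωB97M-V/def2-TZVP it is 19.2 kcal/mol: a shift of +3.6 kcal/mol. Within the class, over 290 counted steps, the shift has its median at +5.6 kcal/mol; +3.8 kcal/mol to +7.0 kcal/mol holds eight of ten; this step, one of those counted, lies under that span. For a further step in this class, add 5.6 kcal/mol to its reaction energy at B3LYP-D3(BJ)/def2-SVP to estimate the one at ωB97M-V/def2-TZVP, allowing 1.8 kcal/mol, that span's farthest reach from its median; the margin tells how well the one level can stand in for the other in this class, not how accurate either is. On this step: 15.6 kcal/mol plus 5.6 kcal/mol gives 21.2 kcal/mol; the value computed at ωB97M-V/def2-TZVP is 19.2 kcal/mol, 2.0 kcal/mol away, outside the margin.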